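`CC(=O)[C:8]#[N+:1][O-:7].C[C:9](C)=[CH:3]C=O`

Five atoms form the ring at the saddle point of this step: C8, N1 and O7 from one partner, C9 and C3 from the other. The reaction as drawn is `CC(=O)[C:8]#[N+:1][O-:7].C[C:9](C)=[CH:3]C=O>>CC(=O)[C:8]1=[N:1][O:7][C@H:3](C=O)[C:9]1(C)C`.

What does each partner bring? The left-hand partner, `CC(=O)[C:8]#[N+:1][O-:7]`, is a nitrile oxide: C8 is joined to N1 by a triple bond, N1 bears a formal plus charge, O7 bears a formal minus charge, and an acetyl group stands on C8. The right-hand partner, `C[C:9](C)=[CH:3]C=O`, has a double bond between C9 and C3. C9 bears two methyl groups, and C3 bears one hydrogen and a formyl group.

Which new bonds join the partners? The structures call for two. C8-C9 forms, linking the carbon with the acetyl group to the carbon with the two methyl groups. O7-C3 forms, linking the oxygen to the carbon with the formyl group. Both belong to the same step.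

What becomes of the old multiple bonds? C8-N1 drops to a double bond, and C9-C3 drops to a single bond. The formal charges on N1 and O7 are gone from the drawn product.

What does that product look like? In `CC(=O)[C:8]1=[N:1][O:7][C@H:3](C=O)[C:9]1(C)C` a ring closes through C8, N1, O7, C3 and C9. C8 keeps its acetyl group and now has C9 as a neighbour. C9 has four carbon neighbours: two methyl carbons, C3 and C8. C3 carries hydrogen, the formyl group, O7 and C9, and it is the stereocentre of the product as drawn. The carbonyl groups of the acetyl and formyl substituents are drawn unchanged on both sides.

No structure was relaxed in a solvent: each number there rests on single points at the gas-phase geometries and is set against the gas phase; energies are electronic, at B3LYP-D3(BJ)/def2-SVP, the barrier counted from the complex of the two partners; 0.5 kcal/mol or less counts as about the same.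

The calculation finds a barrier of 16.9 kcal/mol in the gas phase for this step.

The conductor-like model lowers the barrier by 0.9 kcal/mol in acetonitrile and lowers it by 0.4 kcal/mol in toluene: the second counts as about the same as in the gas phase.

SMD lowers the barrier by 1.0 kcal/mol in acetonitrile and lowers it by 0.3 kcal/mol in toluene: the second counts as about the same as in the gas phase.

Which of the two continuum models is used, the conductor-like one or SMD, moves the barrier by no more than 0.5 kcal/mol for either solvent.

The charges are IAO charges.

The labelled atoms are C8, N1 and O7 of the nitrile oxide and C9 and C3 of the other partner, and at them C8-C9 and O7-C3 form, C8-N1 drops to a double bond, C9-C3 drops to a single bond, and N1-O7 is drawn as a single bond on both sides.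

Signs aside, the labelled atoms bear 0.34 e less charge at the transition state than at the reactant end of the path.

Take 100 steps computed alike whose labelled atoms bear over 0.10 e less charge, signs aside, at the transition state: acetonitrile in the conductor-like model lowers the barrier in 31 of them, leaves it about the same in 36 and raises it in 33; this step is among the 31 with the lower barrier; in SMD acetonitrile lowers this step's barrier.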